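The bonds of this step change in a ring of six atoms at the saddle point, and the drawn reaction names them: `CS[C:5](=[S:3])[O:2][C:7](C)(CCC#N)[CH3:6]>>CS[C:5]([SH:3])=[O:2].C[C:7](CCC#N)=[CH2:6]`. Go round that ring from the hydrogen. H6 is bonded to C6, one of the two methyl carbons on the tertiary carbon C7. C7 carries O2, O2 is bonded to C5, and C5 is double-bonded to S3, the atom that receives H6.

Which bonds must change? As drawn, H6-S3 forms, and H6-C6 and C7-O2 break. C6-C7 rises to a double bond, O2-C5 rises to a double bond, and C5-S3 drops to a single bond. The methylthio group stays on C5, and the chain with the cyano group stays on C7. The step drawn here, read from left to right, is a Chugaev elimination.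

The saddle point and the minima on both sides were optimised at B3LYP-D3(BJ)/def2-SVP, and every other level here is a single point on those geometries. Three questions stay open. How high is the barrier at the level of the optimisation? What does each other level give for this saddle point? How far does each of those barriers stand from the first?

Unless the sentence names something else, read every energy as electronic energy at B3LYP-D3(BJ)/def2-SVP in the gas phase and every barrier as measured from the reactant at its lowest located minimum. For this saddle point the calculation arrives at a barrier of 28.9 kcal/mol at B3LYP-D3(BJ)/def2-SVP in the gas phase, in electronic energy, above the reactant at its lowest located minimum.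

What do the single points give? The first takes the method of the optimisation on another basis set and delivers a barrier of 26.6 kcal/mol at B3LYP-D3(BJ)/def2-TZVP//B3LYP-D3(BJ)/def2-SVP in the gas phase, in electronic energy, above the reactant at its lowest located minimum. A second method on that basis set brings a barrier of 29.8 kcal/mol at PBE0-D3(BJ)/def2-TZVP//B3LYP-D3(BJ)/def2-SVP in the gas phase, in electronic energy, above the reactant at its lowest located minimum. A third method on it comes to a barrier of 34.7 kcal/mol at ωB97M-V/def2-TZVP//B3LYP-D3(BJ)/def2-SVP in the gas phase, in electronic energy, above the reactant at its lowest located minimum. Back on the basis set of the optimisation, the fourth single point yields a barrier of 34.7 kcal/mol at ωB97X-D/def2-SVP//B3LYP-D3(BJ)/def2-SVP in the gas phase, in electronic energy, above the reactant at its lowest located minimum.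

What of the two sides of the step, `CSC(=S)OC(C)(C)CCC#N` on the left, `CSC(=O)S` and `C=C(C)CCC#N` on the right? The level of the optimisation has a reaction energy of 15.8 kcal/mol at B3LYP-D3(BJ)/def2-SVP in the gas phase, in electronic energy, between the separate, relaxed molecules of the two sides. The four single points, in the same order, start with a reaction energy of 9.0 kcal/mol at B3LYP-D3(BJ)/def2-TZVP//B3LYP-D3(BJ)/def2-SVP in the gas phase, in electronic energy, between the separate, relaxed molecules of the two sides and a reaction energy of 13.4 kcal/mol at PBE0-D3(BJ)/def2-TZVP//B3LYP-D3(BJ)/def2-SVP in the gas phase, in electronic energy, between the separate, relaxed molecules of the two sides. The remaining two are a reaction energy of 12.7 kcal/mol at ωB97M-V/def2-TZVP//B3LYP-D3(BJ)/def2-SVP in the gas phase, in electronic energy, between the separate, relaxed molecules of the two sides and a reaction energy of 16.3 kcal/mol at ωB97X-D/def2-SVP//B3LYP-D3(BJ)/def2-SVP in the gas phase, in electronic energy, between the separate, relaxed molecules of the two sides.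

How far does each barrier stand from that of the optimisation? For the first single point, set against B3LYP-D3(BJ)/def2-SVP, B3LYP-D3(BJ)/def2-TZVP//B3LYP-D3(BJ)/def2-SVP lowers the barrier, counted from the reactant at its lowest located minimum, by 2.3 kcal/mol; both barriers are in electronic energy in the gas phase. For the second, set against B3LYP-D3(BJ)/def2-SVP, PBE0-D3(BJ)/def2-TZVP//B3LYP-D3(BJ)/def2-SVP moves the barrier, counted from the reactant at its lowest located minimum, by 0.9 kcal/mol: the two values count as about the same; both barriers are in electronic energy in the gas phase. For the third, set against B3LYP-D3(BJ)/def2-SVP, ωB97M-V/def2-TZVP//B3LYP-D3(BJ)/def2-SVP raises the barrier, counted from the reactant at its lowest located minimum, by 5.8 kcal/mol; both barriers are in electronic energy in the gas phase. For the fourth, set against B3LYP-D3(BJ)/def2-SVP, ωB97X-D/def2-SVP//B3LYP-D3(BJ)/def2-SVP raises the barrier, counted from the reactant at its lowest located minimum, by 5.8 kcal/mol; both barriers are in electronic energy in the gas phase.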